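Bonds to make and break, by label, in `C[CH:3](O[C:9](NN)=[O:8])[CH2:7][OH:6]>>C[CH:3]1O[C:9]1(NN)[OH:8].[O:6]=[CH2:7]`: C3-C9 and O8-H6 form, C3-C7 and O6-H6 break. This step is classed by the bonds that change in it: a carbon-carbon bond forms, a hydrogen-oxygen bond forms, a carbon-carbon bond breaks, a hydrogen-oxygen bond breaks, a carbon-oxygen single bond becomes a double bond and a carbon-oxygen double bond becomes a single bond; the other members are steps that start from one molecule, taken from two public data sets and computed anew, that share this pattern. In the steps of one class the same bonds change and the same ones share an atom; the members have at most 10 non-hydrogen atoms. The reactant is a hydrazinecarboxylate ester of propane-1,2-diol, a single open-chain molecule. C9 is the carbonyl carbon: it carries O8 by a double bond, a hydrazino group and the ester oxygen, and that oxygen leads on to C3. C3 bears a methyl group, one hydrogen and C7. C7 is a methylene carbon with the hydroxyl group O6-H6 on it. Cutting C3-C7 takes this hydroxymethyl end off C3, and C7-O6 rises to a double bond, giving the second product, formaldehyde. H6 leaves O6 for O8, and C9-O8 drops to a single bond. At the saddle point the reacting atoms C3, C9, O8, H6, O6 and C7 form a ring of six atoms. The other product is an epoxide: the new C3-C9 bond closes a three-membered ring of C3, C9 and the former ester oxygen, and C9 now bears a hydroxyl group, O8-H6, beside its hydrazino group. Gas phase, electronic energies, barriers from the minimum at the reactant end of the path; the geometries come from B3LYP-D3(BJ)/def2-SVP. Between M06-2X/def2-TZVP and ωB97M-V/def2-TZVP this step's barrier moves by +1.3 kcal/mol: from 80.6 kcal/mol to 81.9 kcal/mol. In its class, 178 steps computed alike, the same change comes to +0.4 kcal/mol in the median and to between -0.5 kcal/mol and +2.2 kcal/mol in eight of ten: this step lies inside that span. The class's median move is small, +0.4 kcal/mol, so it is the allowance that counts; the barrier at ωB97M-V/def2-TZVP of a next step computed alike is estimated by its barrier at M06-2X/def2-TZVP with the class's median added, give or take 1.8 kcal/mol: the sum lay that near in eight of ten or more of the steps counted. Taken as it is, this step's barrier at M06-2X/def2-TZVP misses the one at ωB97M-V/def2-TZVP by 1.3 kcal/mol; with the median added it reads 81.0 kcal/mol and misses by 0.9 kcal/mol: within the allowance. This step is one of the 178 steps counted.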